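`C/[CH:9]=[CH:4]\[CH2:7][O:2]/[CH:1]=[CH:8]/c1cccc(C(F)(F)F)c1`

Groups at the reacting atoms, as drawn: an aryl ring on C8 and a methyl group on C9, in `C/[CH:9]=[CH:4]\[CH2:7][O:2]/[CH:1]=[CH:8]/c1cccc(C(F)(F)F)c1>>C[C@H:9]([CH:4]=[CH2:7])[C@H:8](c1cccc(C(F)(F)F)c1)[CH:1]=[O:2]`. The step drawn here, read from left to right, is a Claisen-type [3,3]-sigmatropic rearrangement of an allyl vinyl or allyl aryl ether, sulfide or amine. The reactant is an ether with O2 between a vinyl arm and an allyl arm. On the vinyl arm, O2 is bonded to C1, which bears one hydrogen and is double-bonded to C8. C8 bears one hydrogen and the aryl ring, a phenyl ring with a trifluoromethyl group meta to the attachment point. On the allyl arm, O2 is bonded to the methylene carbon C7, and C7 to C4, which bears one hydrogen and is double-bonded to C9. C9 bears the methyl group and one hydrogen. As drawn, the C1-C8 double bond is trans, with O2 and the aryl ring on opposite sides, and the C4-C9 double bond is cis, with C7 and the methyl group on the same side. The chain C8, C1, O2, C7, C4, C9 has six atoms, and its two end atoms are the pair that bond. The C8-C9 bond forms and O2-C7 breaks. C1-O2 rises to a double bond and C7-C4 rises to a double bond. C8-C1 drops to a single bond and C4-C9 drops to a single bond. In the calculation, the reacting atoms form a ring of six atoms at the saddle point, in a boat shape. New in the product are an aldehyde group at C1, a terminal vinyl group made of C4 and C7, and two adjacent stereocentres: C8 now bears the aryl ring, the aldehyde carbon and one hydrogen, and C9 bears the methyl group, the vinyl group and one hydrogen. Geometries from B3LYP-D3(BJ)/def2-SVP; on them electronic energies in the gas phase, barriers from the reactant at its lowest located minimum. From B3LYP/def2-SVP to B3LYP-D3(BJ)/def2-SVP this step's barrier goes from 33.3 kcal/mol to 29.6 kcal/mol: by -3.7 kcal/mol. Eight of ten of the 2,091 steps of its class computed alike show a move between -5.2 kcal/mol and -1.6 kcal/mol, with a median of -3.3 kcal/mol: this step lies inside that span. For a next step of this class computed alike: add the class's median to the barrier at B3LYP/def2-SVP and allow for 1.9 kcal/mol: so near the sum came to the barrier at B3LYP-D3(BJ)/def2-SVP in eight of ten or more of these steps. For this step too the sum came within the allowance: 30.0 kcal/mol, 0.4 kcal/mol from its barrier at B3LYP-D3(BJ)/def2-SVP.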